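Study notes, for later. What is drawn: `[H]/[N:1]=[CH:4]\C.[H]/N=[C:3](/C)[N:8](N)[NH2:9]>>[H]/N=[C:3](/C)[CH:4](C)[NH2:1].[H]/[N:9]=[N:8]\N`. C3 carries a methyl group and a doubly bonded nitrogen, and its third neighbour is N8. N8 carries an amino group and N9. N9 carries H9 and a second hydrogen. On the other partner, C4 carries a methyl group and a hydrogen and is doubly bonded to N1, which holds one hydrogen.

Reading the two sides against each other, C3 must move from N8 to C4, so N8-C3 breaks and C3-C4 forms. H9 must move from N9 to N1, so N9-H9 breaks and H9-N1 forms. N8-N9 rises to a double bond and C4-N1 drops to a single bond. At the transition state the reacting atoms C3, C4, N1, H9, N9 and N8 form a ring of six atoms.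

From the structures one would expect a single transition state on a path in two stages. The forecaster reasoned that the hydrogen on N9 should be fairly acidic and that N1 should be a good base. The hydrogen should then move first and N9-H9 should change before H9-N1; N8-C3 would give way next and C3-C4 would close after that. The forecaster concluded that the transition state would sit centrally, since C3-C4 should still be weak there while N9-H9 should be largely gone. The forecaster judged that the barrier would come from breaking N8-C3 while making C3-C4, with only limited help from the new double bond at N8-N9.

Now the calculation. What follows is electronic energy at B3LYP-D3(BJ)/def2-SVP in the gas phase wherever nothing else is named, with each barrier counted from the complex of the two partners. By bond order is meant the Wiberg bond order in the IAO basis.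

The atoms to watch are C3 and H9. 24% into the stretch of the path in which the bonds change, the electronic energy at B3LYP-D3(BJ)/def2-SVP in the gas phase stands at 32.9 kcal/mol above the complex of the two partners; C3-C4 is 2.67 Å long (bond order 0.02), H9-N1 is 1.80 Å long (0.10), N8-C3 is 1.71 Å long (0.82), N9-H9 is 1.03 Å long (0.82).

Where does the transition state lie? The transition state comes at 60% of the stretch of the path in which the bonds change. The blind forecast that the transition state would be central does not hold: the four forming and breaking bonds have made 39% of their change in bond order at the transition state, on average: by that measure (under 40% early, over 60% late) it is early; where it lies on the way, in per cent of the stretch, is another measure.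

What do the four bonds look like there? 60% into the stretch of the path in which the bonds change, the electronic energy at B3LYP-D3(BJ)/def2-SVP in the gas phase stands at 60.0 kcal/mol above the complex of the two partners; C3-C4 is 2.25 Å long (bond order 0.31), H9-N1 is 1.52 Å long (0.26), N8-C3 is 2.27 Å long (0.31), N9-H9 is 1.11 Å long (0.65). N9-H9 is less broken there than in the blind forecast, which had it largely gone.

How high is that saddle? The calculation gives a 70.9 kcal/mol barrier in electronic energy above the complex of the two partners at ωB97M-V/def2-TZVP//B3LYP-D3(BJ)/def2-SVP in the gas phase. Beside it stands a 60.0 kcal/mol barrier in electronic energy above the complex of the two partners at B3LYP-D3(BJ)/def2-SVP in the gas phase. The blind forecast of 38.0 kcal/mol for the barrier in electronic energy above the complex of the two partners at B3LYP-D3(BJ)/def2-SVP in the gas phase came out 22.0 kcal/mol too low.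

Do the bonds change together or one after the other? Along the path N8-C3 changes before N9-H9, and along the path C3-C4 lags behind N8-C3. The forecast that the hydrogen would move before N8-C3 gave way does not hold. For H9, the blind forecast that N9-H9 would change before H9-N1 along the path does not hold: along the path N9-H9 and H9-N1 change together. The forecast that the path would run in two stages does not hold: the path runs in one stage.

Back to C3 and N9. 99% into the stretch of the path in which the bonds change, the electronic energy at B3LYP-D3(BJ)/def2-SVP in the gas phase stands at 6.4 kcal/mol above the complex of the two partners; C3-C4 is 1.66 Å long (bond order 0.90), H9-N1 is 1.02 Å long (0.83), N8-C3 is 2.59 Å long (0.01), N9-H9 is 1.81 Å long (0.09). The point at 99% of that stretch is not the path's end: its energy stands 15.3 kcal/mol above the minimum at the product end of the path. The path has a reaction energy in electronic energy between the minima at the two ends of the path at B3LYP-D3(BJ)/def2-SVP in the gas phase that comes to -8.9 kcal/mol.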